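Note to self, on this one step: `N#CC[C:7](CC#N)=[S+:1][O-:6].C[C:9]#[C:5]C(F)(F)F>>C[C:9]1=[C:5](C(F)(F)F)[O:6][S:1][C:7]1(CC#N)CC#N`.

The forecaster thought that C7, S1 and O6 would act as one three-atom unit that would add across the triple bond.

As drawn, from left to right, this step is a 1,3-dipolar cycloaddition of a sulfine (a thiocarbonyl oxide) to an alkyne.

Partner A is `N#CC[C:7](CC#N)=[S+:1][O-:6]`, which bears S1, O6 and C7, and partner B is `C[C:9]#[C:5]C(F)(F)F`, which bears C5 and C9.

Reading the drawing: C7 carries two cyanomethyl arms and is double-bonded to S1, and S1 carries O6. C9 bears the methyl group and C5 bears the trifluoromethyl group. In the product C7-C9 and O6-C5 are new bonds, C7-S1 drops to a single bond, and C9-C5 is the ring double bond. The product ring has five atoms: C7, C9, C5, O6 and S1.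

The forecaster reasoned that the trifluoromethyl group would make C5 the better acceptor of negative charge, so C7 should attach to C9. The forecaster thought the two cyanomethyl arms would temper the nucleophilicity of C7. The forecaster argued that oxygen was the harder, less polarizable end, and it expected the O6-C5 bond to form last. The forecaster expected a short C7-C9 contact at the transition state, and it expected a clearly longer O6-C5 contact. The forecaster judged that one bond fairly formed and the other still long would put the transition state midway along the path. For the height of the barrier, the forecaster pictured a moderate electronic barrier, and it expected the lost translational and rotational freedom to add a large entropic penalty.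

Now the calculation, starting from the geometry. The saddle point has a single imaginary frequency of 397i cm-1. The reacting atoms form a ring of five atoms there. Along the path the bonds change in one stage.

The carbon-carbon contact comes up next. The optimised structure has a C7-C9 distance of 2.34 Å at the transition state. The forecast of 2.15 Å for C7-C9 was 0.19 Å too short. For scale, compare a C7-C9 distance of 1.53 Å at the product end of the path.

Now the carbon-oxygen contact. The same saddle point has an O6-C5 distance of 2.09 Å at the transition state. The forecast of 2.40 Å for O6-C5 was 0.31 Å too long. For scale again, compare an O6-C5 distance of 1.36 Å at the product end of the path.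

How is the motion across the saddle point shared out? C7-C9 makes up 54% of the stretching of the two forming bonds in the imaginary mode, and O6-C5 makes up 46% of the stretching of the two forming bonds in the imaginary mode.

Lengths are one view of the bonding, and bond orders are another. By bond order is meant the Wiberg bond order in the IAO basis, by charge the IAO charge, at B3LYP-D3(BJ)/def2-SVP. The saddle point has C7-C9 with a bond order of 0.30 at the transition state and O6-C5 with a bond order of 0.31. The three bonds that change order downward stand at C7-S1 with a bond order of 1.32, C9-C5 with a bond order of 2.40 and S1-O6 with a bond order of 1.16. C7-C9 has made 31% of its change in bond order, and O6-C5 has made 29% of its change in bond order. The two forming bonds have made 30% of their change in bond order on average, with a synchronicity of 0.97 at the transition state. On position along the path, the blind forecast that the transition state would be central does not hold: the transition state is early.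

A glance at the frontier orbitals of the two molecules comes next. The molecule with the sulfur starts from the HOMO of partner A at -7.8 eV at B3LYP-D3(BJ)/def2-SVP and the LUMO of partner A at -3.1 eV at B3LYP-D3(BJ)/def2-SVP. Opposite them stand the HOMO of partner B at -8.2 eV at B3LYP-D3(BJ)/def2-SVP and the LUMO of partner B at 0.1 eV at B3LYP-D3(BJ)/def2-SVP. The gap from the HOMO of partner B to the LUMO of partner A at B3LYP-D3(BJ)/def2-SVP, 5.1 eV, is smaller than the gap from the HOMO of partner A to the LUMO of partner B at B3LYP-D3(BJ)/def2-SVP, 7.8 eV.

Now the energies. Unless something else is named, an energy here is a free energy (harmonic, 1 atm) at ωB97M-V/def2-TZVP on geometries from B3LYP-D3(BJ)/def2-SVP in the gas phase, and a barrier is counted from the separated molecules. Over the whole step the calculation has a -33.7 kcal/mol reaction energy in free energy (harmonic, 1 atm) between the separate, relaxed molecules of the two sides at ωB97M-V/def2-TZVP//B3LYP-D3(BJ)/def2-SVP in the gas phase.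

What does the climb cost, piece by piece? The 15.2 kcal/mol of electronic energy to distort partner A, the 13.2 kcal/mol of electronic energy to distort partner B and the electronic interaction energy of -15.3 kcal/mol between them add up to the barrier of 13.1 kcal/mol in electronic energy above the separated molecules at B3LYP-D3(BJ)/def2-SVP in the gas phase.

One side check concerns the medium, and here going from the gas phase to the SMD (solvation model based on density) continuum model of acetonitrile at B3LYP-D3(BJ)/def2-SVP, in electronic energy, raises the barrier, counted from the separated molecules, by 2.6 kcal/mol. The second check reads the same way: going from the gas phase to the SMD (solvation model based on density) continuum model of toluene at B3LYP-D3(BJ)/def2-SVP, in electronic energy, raises the barrier, counted from the separated molecules, by 2.4 kcal/mol.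

Last comes the climb in free energy, across the functionals and basis sets tried. With the saddle point and the minima on both sides kept as optimised at B3LYP-D3(BJ)/def2-SVP, the barrier in free energy (harmonic, 1 atm) above the separated molecules in the gas phase comes to 27.5 kcal/mol at B3LYP-D3(BJ)/def2-SVP, 26.9 kcal/mol at B3LYP-D3(BJ)/6-31G(d), 32.2 kcal/mol at M06-2X/6-311+G(d,p), 41.3 kcal/mol at ωB97X-D/def2-TZVP and 37.8 kcal/mol at ωB97M-V/def2-TZVP. The blind forecast of 31.0 kcal/mol for the barrier in free energy (harmonic, 1 atm) above the separated molecules at ωB97M-V/def2-TZVP//B3LYP-D3(BJ)/def2-SVP in the gas phase was 6.8 kcal/mol too low.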